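Let us start with the groups around the reacting atoms, so look at the reaction as drawn: `C[C:4]([O:5][C@H:3](c1ccc([N+](=O)[O-])cc1)[CH:6]=[CH2:2])=[CH2:9]>>C[C:4](=[O:5])[CH2:9][CH2:2]/[CH:6]=[CH:3]\c1ccc([N+](=O)[O-])cc1`.

What sits where? C3 carries a phenyl ring with a nitro group in the para position, and C3 is also bonded to O5 and to C6. C4 carries a methyl group, is bonded to O5 and is doubly bonded to the methylene end C9. C6 is doubly bonded to the methylene end C2. On the right-hand side you find a ketone at C4, and the ring sits on the double bond between C3 and C6.

Which bonds have to change? C9-C2 forms and O5-C3 breaks. C4-O5 rises to a double bond, C3-C6 rises to a double bond, C9-C4 drops to a single bond and C6-C2 drops to a single bond. The reacting atoms form a ring of six atoms at the transition state, and its shape is a boat. As drawn, from left to right, this step is a Claisen-type [3,3]-sigmatropic rearrangement of an allyl vinyl or allyl aryl ether, sulfide or amine.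

How high would you put the barrier from the structures alone? The forecaster reasoned that the benzylic breaking bond should lower the barrier of a plain allyl vinyl ether. It reasoned that the aryl ring would spread the electron deficiency building at C3. The forecaster thought that the boat shape would cost energy against a chair.

And where would the step end? The forecaster reasoned that the ketone carbonyl and the conjugation of the new alkene with the aryl ring should carry the step downhill. The forecaster argued that the cis double bond as drawn would temper this.

So what does the calculation say? You need one convention for what comes next: unless something else is named, an energy here is an electronic energy at ωB97M-V/def2-TZVP on geometries from B3LYP-D3(BJ)/def2-SVP in the gas phase and a barrier is counted from the reactant at its lowest located minimum. For this saddle point you get a 35.2 kcal/mol barrier above the reactant at its lowest located minimum, in electronic energy at ωB97M-V/def2-TZVP//B3LYP-D3(BJ)/def2-SVP in the gas phase. The blind forecast of 30.0 kcal/mol for the barrier in electronic energy above the reactant at its lowest located minimum at ωB97M-V/def2-TZVP//B3LYP-D3(BJ)/def2-SVP in the gas phase lies 5.2 kcal/mol under the calculated value.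

Is that the only number the barrier can carry? Hold the structures fixed and ask what the level of theory does: one set of structures, the saddle point and the minima on both sides as optimised at B3LYP-D3(BJ)/def2-SVP, gives a barrier in electronic energy above the reactant at its lowest located minimum in the gas phase of 27.7 kcal/mol at B3LYP-D3(BJ)/def2-SVP, 35.3 kcal/mol at M06-2X/6-31G(d), 31.1 kcal/mol at PBE0-D3(BJ)/def2-SVP, 35.5 kcal/mol at ωB97X-D/def2-SVP and 35.2 kcal/mol at ωB97M-V/def2-TZVP.

Now compare each level with the one that made the geometries. In electronic energy in the gas phase, the change from B3LYP-D3(BJ)/def2-SVP to M06-2X/6-31G(d)//B3LYP-D3(BJ)/def2-SVP raises the barrier, counted from the reactant at its lowest located minimum, by 7.6 kcal/mol. Next, in electronic energy in the gas phase, the change from B3LYP-D3(BJ)/def2-SVP to PBE0-D3(BJ)/def2-SVP//B3LYP-D3(BJ)/def2-SVP raises the barrier, counted from the reactant at its lowest located minimum, by 3.4 kcal/mol. Then, in electronic energy in the gas phase, the change from B3LYP-D3(BJ)/def2-SVP to ωB97X-D/def2-SVP//B3LYP-D3(BJ)/def2-SVP raises the barrier, counted from the reactant at its lowest located minimum, by 7.8 kcal/mol.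

What does a surrounding medium do to the barrier? Take the models one at a time. Going from the gas phase to a conductor-like polarizable continuum model of toluene at B3LYP-D3(BJ)/def2-SVP, in electronic energy, moves the barrier, counted from the reactant at its lowest located minimum, by 0.0 kcal/mol: the two values count as about the same. Next, going from the gas phase to the SMD (solvation model based on density) continuum model of toluene at B3LYP-D3(BJ)/def2-SVP, in electronic energy, moves the barrier, counted from the reactant at its lowest located minimum, by 0.5 kcal/mol: the two values count as about the same. Then, going from the gas phase to a conductor-like polarizable continuum model of acetonitrile at B3LYP-D3(BJ)/def2-SVP, in electronic energy, moves the barrier, counted from the reactant at its lowest located minimum, by 0.1 kcal/mol: the two values count as about the same. Finally, going from the gas phase to the SMD (solvation model based on density) continuum model of acetonitrile at B3LYP-D3(BJ)/def2-SVP, in electronic energy, moves the barrier, counted from the reactant at its lowest located minimum, by 0.2 kcal/mol: the two values count as about the same.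

Where does the step lead? The calculation finds a reaction energy that comes to -23.2 kcal/mol between the minima at the two ends of the path, in electronic energy at B3LYP-D3(BJ)/def2-SVP in the gas phase. The path has a reaction energy that comes to -22.5 kcal/mol between the minima at the two ends of the path, in electronic energy at ωB97M-V/def2-TZVP//B3LYP-D3(BJ)/def2-SVP in the gas phase. The step shows a reaction energy that comes to -21.0 kcal/mol between the reactant and the product, each at its lowest located minimum, in electronic energy at ωB97M-V/def2-TZVP//B3LYP-D3(BJ)/def2-SVP in the gas phase. The blind forecast of -20.0 kcal/mol for the reaction energy in electronic energy between the reactant and the product, each at its lowest located minimum at ωB97M-V/def2-TZVP//B3LYP-D3(BJ)/def2-SVP in the gas phase lies 1.0 kcal/mol over the calculated value and counts as a hit.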